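Groups on the reacting atoms: in `CC(=O)/[CH:7]=[N+:3](\C)[CH2-:2]` an acetyl group sits on C7 and a methyl group on N3, next to the methylene end C2; in `CO/[CH:1]=[CH:6]/C` a methoxy group sits on C1 and a methyl group on C6. The product as drawn is `CO[C@@H:1]1[CH2:2][N:3](C)[C@@H:7](C(C)=O)[C@H:6]1C`. As drawn, from left to right, this step is a 1,3-dipolar cycloaddition of an azomethine ylide to an alkene. The ylide is a chain of three atoms, C7, N3 and C2. N3 carries the formal plus charge and has a double bond to C7, and C2 carries the formal minus charge and two hydrogens. C7 has one hydrogen besides the acetyl group. In the alkene, C1 and C6 each have one hydrogen, and the methoxy and methyl groups are drawn trans across the double bond. Two bonds form: C7-C6 joins the acetyl-bearing ylide end to the methyl-bearing alkene carbon, and C2-C1 joins the methylene end to the methoxy-bearing carbon. C6-C1 and C7-N3 each drop to a single bond. C1, C2, N3, C7 and C6 make up a five-membered ring in the product, where N3 has no formal charge and C1, C6 and C7 are drawn as stereocentres. The transition state of this step is endo, with the acetyl carbonyl group s-cis to the reacting C7-N3 double bond. Endo and exo go by the alkene's methyl group here, and not by its ether group. The structures are the gas-phase ones throughout, and a solvent model is laid on them in single-point calculations; as its zero a barrier has the separated molecules; every barrier here is an electronic energy at B3LYP-D3(BJ)/def2-SVP. This step has a barrier of 5.1 kcal/mol in the gas phase and one of 7.7 kcal/mol in a conductor-like polarizable continuum model of acetonitrile: the change of medium shifts the barrier by +2.6 kcal/mol. In the class as counted, 168 steps, the median of the shifts is +2.4 kcal/mol, and +1.6 kcal/mol to +3.5 kcal/mol is the span of eight in ten; this step belongs to those counted and lies within that span. Turning to a further step of this class, the barrier in the conductor-like model of acetonitrile is estimated as the one in the gas phase plus 2.4 kcal/mol, the margin being 1.1 kcal/mol, the farthest that the span runs from its median; the margin takes up the spread of the shift: how near a continuum model comes to a real solvent is another matter. On the present step 5.1 kcal/mol plus 2.4 kcal/mol comes out at 7.5 kcal/mol, while the conductor-like model of acetonitrile gives 7.7 kcal/mol, and that leaves 0.2 kcal/mol, inside the margin; the barrier in the gas phase, left as it is, lies 2.6 kcal/mol from the value computed in the conductor-like model of acetonitrile.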